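The reactant `Fc1ccc(-[n:5]2[n:1][n:9][c:8](-c3ccccc3)[n:4]2)cc1` is a tetrazole: a five-membered ring of four nitrogen atoms and one carbon atom. Read round the ring, the atoms run N5, N1, N9, C8, N4 and back to N5. N5 carries a phenyl ring with fluorine para to the ring nitrogen, and C8 carries an unsubstituted phenyl group. N1, N9 and N4 carry no substituent. N1 and N9 are neighbours and stand between N5 on one side and C8 on the other, while N4 alone bridges C8 and N5. The reaction as drawn is `Fc1ccc(-[n:5]2[n:1][n:9][c:8](-c3ccccc3)[n:4]2)cc1>>Fc1ccc([N-:5][N+:4]#[C:8]c2ccccc2)cc1.[N:1]#[N:9]`. This is a fragmentation: one molecule gives two. Two bonds of the ring break, C8-N9 and N5-N1, and no new bond forms. Each of these two bonds joins an atom that keeps its aryl group to a nitrogen atom that leaves the ring. The cut releases N1 and N9 as dinitrogen, `[N:1]#[N:9]`, in which N1-N9 is drawn as a triple bond. What remains is an open chain of three atoms, N5, N4 and C8, with an aryl group at each end: the nitrile imine `Fc1ccc([N-:5][N+:4]#[C:8]c2ccccc2)cc1`. N4 stays joined to N5, and C8-N4 is drawn as a triple bond. The open chain as drawn bears formal charges, minus on N5 and plus on N4, whereas the tetrazole as drawn bears none. The fluorine stays on its ring, and each aryl group stays on the atom that carried it. How high is the saddle point between these two sides? No structure was relaxed in a solvent: each number there rests on single points at the gas-phase geometries and is set against the gas phase; energies are electronic, at B3LYP-D3(BJ)/def2-SVP, the barrier counted from the minimum at the reactant end of the path; 0.5 kcal/mol or less counts as about the same. The calculation finds for this step a barrier of 38.5 kcal/mol in the gas phase. As drawn, the step has one reactant and two products. In the conductor-like model acetonitrile raises the barrier by 1.4 kcal/mol and toluene raises it by 0.8 kcal/mol. In SMD acetonitrile raises the barrier by 2.5 kcal/mol and toluene raises it by 1.8 kcal/mol. The two continuum models part most for acetonitrile: SMD gives a barrier 1.1 kcal/mol higher than the conductor-like model. C8 bears the phenyl group in both the tetrazole and the open chain. Charges are IAO charges. The labelled atoms are N5, N1, N9, C8 and N4, the five atoms of the tetrazole ring as drawn, and the bonds that change at them are C8-N9 and N5-N1, which break, and C8-N4 and N1-N9, which are drawn as triple bonds in the products. At the transition state the labelled atoms bear 0.54 e less charge, signs aside, than at the reactant end of the path. Take 100 steps computed alike whose labelled atoms bear over 0.10 e less charge, signs aside, at the transition state: acetonitrile in the conductor-like model lowers the barrier in 31 of them, leaves it about the same in 35 and raises it in 34; this step is among the 34 with the higher barrier; in SMD acetonitrile raises this step's barrier.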